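Let me start with what is drawn. I write the step down: `C[C:3](C)=[N+:6]=[N-:8].C[C:1](C)=[CH:2]C(=O)C(F)(F)F>>C[C:3]1(C)[N:6]=[N:8][C@@H:2](C(=O)C(F)(F)F)[C:1]1(C)C`

On the left, C3 carries two methyl groups and is double-bonded to N6. N6 carries the formal plus charge and is bonded to the end atom N8, which carries the formal minus charge. In the second molecule, C1 also carries two methyl groups and is double-bonded to C2. C2 holds one hydrogen and a carbonyl group, and the carbonyl carbon bears the trifluoromethyl group. So each of the two carbons of the new carbon-carbon bond comes with two methyl groups.

Now I look for what must change. C3-C1 forms. N8-C2 forms. The drawn product then has a ring of five atoms: C3, N6, N8, C2 and C1. C3-N6 drops to a single bond, and C1-C2 drops to a single bond. The formal charges are gone on the right. The carbonyl group and the trifluoromethyl group stay as they are in the drawing.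

The step drawn here, read from left to right, is a 1,3-dipolar cycloaddition of a diazo compound to an alkene.

I fix the structures next. The saddle point and the minima on both sides were optimised at B3LYP-D3(BJ)/def2-SVP, the geometry's own level, and every other level is a single point on those geometries. At the saddle point, the reacting atoms form a ring of five atoms. What does each other level do to the barrier of this step? And how high is the barrier at each level?

Unless something else is named, barriers are counted from the separated molecules and given in electronic energy, in the gas phase, at B3LYP-D3(BJ)/def2-SVP.

I take the shifts one at a time. I stay with the basis set of the geometry's own level for the opening move: in electronic energy in the gas phase, the change from B3LYP-D3(BJ)/def2-SVP to B3LYP/def2-SVP//B3LYP-D3(BJ)/def2-SVP raises the barrier, counted from the separated molecules, by 11.9 kcal/mol. Now a different name: in electronic energy in the gas phase, the change from B3LYP-D3(BJ)/def2-SVP to M06-2X/6-31G(d)//B3LYP-D3(BJ)/def2-SVP raises the barrier, counted from the separated molecules, by 1.3 kcal/mol. Same name, other basis set: in electronic energy in the gas phase, the change from B3LYP-D3(BJ)/def2-SVP to M06-2X/def2-TZVP//B3LYP-D3(BJ)/def2-SVP raises the barrier, counted from the separated molecules, by 4.5 kcal/mol. Back to the basis set I began with, under another name: in electronic energy in the gas phase, the change from B3LYP-D3(BJ)/def2-SVP to PBE0-D3(BJ)/def2-SVP//B3LYP-D3(BJ)/def2-SVP moves the barrier, counted from the separated molecules, by 0.2 kcal/mol: the two values count as about the same. The last name on my round: in electronic energy in the gas phase, the change from B3LYP-D3(BJ)/def2-SVP to ωB97M-V/def2-TZVP//B3LYP-D3(BJ)/def2-SVP raises the barrier, counted from the separated molecules, by 3.6 kcal/mol.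

Now I want the barriers themselves, level by level, in the same order. Keeping the structures of the saddle point and of the minima on both sides as B3LYP-D3(BJ)/def2-SVP gave them, the barrier in electronic energy above the separated molecules in the gas phase is 5.4 kcal/mol at B3LYP-D3(BJ)/def2-SVP, 17.3 kcal/mol at B3LYP/def2-SVP, 6.7 kcal/mol at M06-2X/6-31G(d), 9.9 kcal/mol at M06-2X/def2-TZVP, 5.2 kcal/mol at PBE0-D3(BJ)/def2-SVP and 9.0 kcal/mol at ωB97M-V/def2-TZVP.

That leaves the other end of the path. How much energy does the ring product stand from the two starting molecules at each level? I begin at the geometry's own level, where the step has a -24.3 kcal/mol reaction energy at B3LYP-D3(BJ)/def2-SVP in the gas phase, in electronic energy, between the separate, relaxed molecules of the two sides. Beside it I place a -12.5 kcal/mol reaction energy at B3LYP/def2-SVP//B3LYP-D3(BJ)/def2-SVP in the gas phase, in electronic energy, between the separate, relaxed molecules of the two sides. My next two entries are a -34.9 kcal/mol reaction energy at M06-2X/6-31G(d)//B3LYP-D3(BJ)/def2-SVP in the gas phase, in electronic energy, between the separate, relaxed molecules of the two sides and a -27.9 kcal/mol reaction energy at M06-2X/def2-TZVP//B3LYP-D3(BJ)/def2-SVP in the gas phase, in electronic energy, between the separate, relaxed molecules of the two sides. I close the round with a -31.7 kcal/mol reaction energy at PBE0-D3(BJ)/def2-SVP//B3LYP-D3(BJ)/def2-SVP in the gas phase, in electronic energy, between the separate, relaxed molecules of the two sides and a -32.4 kcal/mol reaction energy at ωB97M-V/def2-TZVP//B3LYP-D3(BJ)/def2-SVP in the gas phase, in electronic energy, between the separate, relaxed molecules of the two sides.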